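What can be said before any number? Start with the step as drawn: `FC(F)(F)C(F)(F)[C@@H]1C[C@@H:5]2[CH:4]=[N:3][C@H:1]1[N:9]=[N:2]2>>FC(F)(F)C(F)(F)[C@@H]1C[CH:5]=[CH:4][N:3]=[CH:1]1.[N:2]#[N:9]`. The reactant is bridged, with C1 and C5 as its bridgeheads, each carrying one hydrogen. Three bridges of two atoms join them. One bridge is N9 and N2, drawn with a double bond between them. A second is N3 and C4, also drawn with a double bond. The third is a methylene group and a ring carbon that bears the pentafluoroethyl group. That ring carbon is bonded to C1, and the methylene group is bonded to C5, so the fluorinated chain stands next to one reacting atom. Neither C1 nor C5 carries it directly.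

What has to change? C5-N2 and N9-C1 break, and N2 and N9 leave as a separate molecule, with N2-N9 drawn triple. What remains is a six-membered ring. In it, C5-C4 rises to a double bond, C1-N3 rises to a double bond, and N3-C4 drops to a single bond. As drawn, from left to right, this step is a retro-Diels-Alder loss of dinitrogen from the bridged adduct of an azine and an alkene or allene.

A barrier for this step belongs to a level, and a sceptic asks which one. The saddle point and the minima on both sides were optimised at B3LYP-D3(BJ)/def2-SVP, and every other level here is a single point on those structures. The setting, unless another is named: electronic energy, B3LYP-D3(BJ)/def2-SVP, the gas phase, with a barrier measured from the reactant at its lowest located minimum. Two things have to be known. What does the dispersion term do to the barrier? And what does a move to ωB97X-D/def2-SVP do to it?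

At B3LYP-D3(BJ)/def2-SVP, in electronic energy, the D3(BJ) dispersion term moves the barrier, counted from the reactant at its lowest located minimum, by 0.3 kcal/mol: the two values count as about the same. As for the change of level, going from B3LYP-D3(BJ)/def2-SVP to ωB97X-D/def2-SVP//B3LYP-D3(BJ)/def2-SVP, in electronic energy in the gas phase, raises the barrier, counted from the reactant at its lowest located minimum, by 4.9 kcal/mol. Those are shifts, and a shift alone leaves the height of the barrier open. How high is it at each level? Keeping the structures of the saddle point and of the minima on both sides as B3LYP-D3(BJ)/def2-SVP gave them, the barrier in electronic energy above the reactant at its lowest located minimum in the gas phase is 8.7 kcal/mol at B3LYP-D3(BJ)/def2-SVP, 9.0 kcal/mol at B3LYP/def2-SVP and 13.6 kcal/mol at ωB97X-D/def2-SVP.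

One quantity remains to be checked: how much energy separates the two sides of the step? The calculation assigns the step a -31.1 kcal/mol reaction energy between the separate, relaxed molecules of the two sides, in electronic energy at B3LYP-D3(BJ)/def2-SVP in the gas phase. Beside it stands a -36.3 kcal/mol reaction energy between the separate, relaxed molecules of the two sides, in electronic energy at B3LYP/def2-SVP//B3LYP-D3(BJ)/def2-SVP in the gas phase. The last figure is a -29.5 kcal/mol reaction energy between the separate, relaxed molecules of the two sides, in electronic energy at ωB97X-D/def2-SVP//B3LYP-D3(BJ)/def2-SVP in the gas phase.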